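What happens to the three-membered ring of this molecule when it opens, and what barrier belongs to that step? Start from the groups on the reacting atoms, in the reaction as drawn: `C[CH:9]1[C:3](O)([CH:8]=O)[C:6]1(C)C>>C[CH:9]([CH:8]=O)[C:3](O)=[C:6](C)C`. A carbon-carbon bond forms, two carbon-carbon bonds break and a carbon-carbon single bond becomes a double bond: this step and the other members of its class, steps that start from one molecule, taken from two public data sets and computed anew, share this pattern of bonds. In the steps of one class the same bonds change and the same ones share an atom; the members have at most 10 non-hydrogen atoms.

The reactant is a cyclopropane with C3, C6 and C9 as its ring atoms. C3 bears a hydroxyl group and a formyl group, whose carbon is C8. Its four bonds go to the hydroxyl oxygen, C8, C6 and C9, and it has no hydrogen. C6 bears two methyl groups and has no hydrogen either. C9 bears one methyl group and is the one ring atom with a hydrogen. The formyl group sits next to C9 and next to C6, one bond away from the ring atom that carries it.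

Four bonds change, all between carbons. C3-C8 breaks and C9-C8 forms, and the formyl group is then attached to C9. In the same step C6-C9 breaks, which opens the ring between the two methyl-bearing atoms, and C3-C6 rises to a double bond. At the saddle point C3, C6, C9 and C8 form a ring of four atoms. The product is an open-chain enol: its new double bond joins C3, now bearing the hydroxyl group and C9, to C6, now bearing only its two methyl groups, and its new bond to the formyl carbon stands on C9.

B3LYP-D3(BJ)/def2-SVP for energies, geometries and harmonic frequencies alike, an ideal gas at 298.15 K and 1 atm; in this class one molecule passes through the saddle point, and barriers count from the minimum at the reactant end of the path. To reach a free energy of activation the electronic barrier is corrected for zero-point energy, for thermal enthalpy and, through minus the temperature times its change, for entropy. -2.0 kcal/mol: that is the correction of this step, whose barrier is 66.7 kcal/mol in electronic energy and 64.7 kcal/mol in free energy. 406 of this class's steps give a median correction of -2.1 kcal/mol; their middle four fifths span -3.5 kcal/mol to -1.0 kcal/mol; the step told here lies inside that range. The rule to carry over: electronic barrier less 2.1 kcal/mol gives the barrier in free energy, within 1.4 kcal/mol for at least four in five counted steps. On this step the rule predicts 64.6 kcal/mol, the calculation finds 64.7 kcal/mol, 0.1 kcal/mol away, inside the margin.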